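The bonds to be made and broken are read off the reaction as drawn: `Fc1c(F)c(F)c([C:10]([CH:4]=[C:3]=[O:1])=[O:7])c(F)c1F.FC(F)(F)[CH:5]=[O:6]>>Fc1c(F)c(F)c([C:10]2=[CH:4][C:3](=[O:1])[O:6][C@H:5](C(F)(F)F)[O:7]2)c(F)c1F`. The step drawn here, read from left to right, is a [4+2] cycloaddition of an alpha-oxoketene with a carbonyl compound to a 1,3-dioxin-4-one. In the alpha-oxoketene, four atoms form a chain: O7 is doubly bonded to C10, C10 is singly bonded to C4, and C4 is doubly bonded to C3. C3 also carries O1 through a double bond, C4 bears one hydrogen, and C10 bears the pentafluorophenyl group. The carbonyl compound is an aldehyde, in which C5 is doubly bonded to O6 and bears one hydrogen and a trifluoromethyl group. Two bonds have to form, and each joins one molecule to the other. O7-C5 is a new bond between the ketone oxygen and the aldehyde carbon. C3-O6 is a new bond between the ketene carbon and the aldehyde oxygen. No atom is cut away from its neighbours, and the other changes are changes of drawn bond type. O7-C10 drops to a single bond, C5-O6 drops to a single bond, and C4-C3 drops to a single bond, while C10-C4 rises to a double bond. The product holds a new six-membered ring of O7, C5, O6, C3, C4 and C10. In that ring, C5 now bears two oxygens, one hydrogen and the trifluoromethyl group, and it is drawn as a stereocentre of one configuration. C3 now bears O6 and O1, and C10 bears O7 and the pentafluorophenyl group. Geometries from B3LYP-D3(BJ)/def2-SVP; on them electronic energies in the gas phase, barriers from the complex of the two partners. The two molecules first bind to a complex that lies 9.6 kcal/mol below them at B3LYP-D3(BJ)/def2-SVP; the saddle point lies above that complex and 2.8 kcal/mol below the separated molecules: hence the barriers here count from the complex. The depth of the complex is no sharp number here: in a double-zeta basis close partners borrow each other's basis functions, and that lowers both the complex and the transition state by a few kcal/mol against the separated molecules. From B3LYP-D3(BJ)/def2-SVP to ωB97M-V/def2-TZVP this step's barrier goes from 6.8 kcal/mol to 9.7 kcal/mol: by +2.9 kcal/mol. In its class, 248 steps computed alike, the same change comes to +3.2 kcal/mol in the median and to between +2.1 kcal/mol and +3.8 kcal/mol in eight of ten: this step lies inside that span. For a next step of this class computed alike: add the class's median to the barrier at B3LYP-D3(BJ)/def2-SVP and allow for 1.1 kcal/mol: in eight of ten or more of these steps the sum lay that near the barrier at ωB97M-V/def2-TZVP. This step's own sum, 10.0 kcal/mol, misses its barrier at ωB97M-V/def2-TZVP by 0.3 kcal/mol: within the allowance; without the median added the miss is 2.9 kcal/mol; this step is one of the 248 steps counted.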